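Two bonds have to be made in `N#Cc1cccc(-[c:2]2[n:4][n:6][cH:10][n:11][n:8]2)c1.CO[C:7]#[CH:9]>>CO[C:7]1=[CH:9][C@:2]2(c3cccc(C#N)c3)[N:4]=[N:6][C@H:10]1[N:11]=[N:8]2`: C2-C9 and C10-C7. None has to be broken outright. As drawn, from left to right, this step is a Diels-Alder reaction of an azine with an alkyne. C9-C7 is a triple bond on the left and a double bond on the right. The product is drawn with N4-N6 and N8-N11 as double bonds, and with C2-N4, C2-N8, N6-C10 and N11-C10 as single bonds. C2 carries the cyanophenyl group and C7 the methoxy group, and the two carbons C9 and C7 form a bridge between C2 and C10 across the six-membered ring.

The saddle point and the minima on both sides were optimised at B3LYP-D3(BJ)/def2-SVP, and each other level named below is a single point on those structures. How high is the barrier to making C2-C9 and C10-C7, and how far does that number differ from one level to another?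

For the numbers that answer this, unless something else is named, an energy here is an electronic energy at B3LYP-D3(BJ)/def2-SVP in the gas phase and a barrier is counted from the separated molecules. With a change of basis set alone, from B3LYP-D3(BJ)/def2-SVP to B3LYP-D3(BJ)/6-31G(d)//B3LYP-D3(BJ)/def2-SVP the barrier, counted from the separated molecules, falls by 1.8 kcal/mol; both barriers are in electronic energy in the gas phase. Where the basis set and the dispersion term both differ, from B3LYP-D3(BJ)/def2-SVP to B3LYP/6-31G(d)//B3LYP-D3(BJ)/def2-SVP the barrier, counted from the separated molecules, rises by 6.5 kcal/mol; both barriers are in electronic energy in the gas phase. The remaining level has another functional and another basis set, and here from B3LYP-D3(BJ)/def2-SVP to M06-2X/6-311+G(d,p)//B3LYP-D3(BJ)/def2-SVP the barrier, counted from the separated molecules, rises by 1.9 kcal/mol; both barriers are in electronic energy in the gas phase.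

What, then, are the barriers themselves? The level of the geometry has a barrier of 12.5 kcal/mol at B3LYP-D3(BJ)/def2-SVP in the gas phase, in electronic energy, above the separated molecules. The first of the single points gives a barrier of 10.7 kcal/mol at B3LYP-D3(BJ)/6-31G(d)//B3LYP-D3(BJ)/def2-SVP in the gas phase, in electronic energy, above the separated molecules. Next comes a barrier of 19.0 kcal/mol at B3LYP/6-31G(d)//B3LYP-D3(BJ)/def2-SVP in the gas phase, in electronic energy, above the separated molecules. The set closes with a barrier of 14.4 kcal/mol at M06-2X/6-311+G(d,p)//B3LYP-D3(BJ)/def2-SVP in the gas phase, in electronic energy, above the separated molecules.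

How much energy separates the two sides of the step? Taking the levels in the same order, the calculation begins with a reaction energy of -44.3 kcal/mol at B3LYP-D3(BJ)/def2-SVP in the gas phase, in electronic energy, between the separate, relaxed molecules of the two sides. The first single point has a reaction energy of -47.7 kcal/mol at B3LYP-D3(BJ)/6-31G(d)//B3LYP-D3(BJ)/def2-SVP in the gas phase, in electronic energy, between the separate, relaxed molecules of the two sides. Next stands a reaction energy of -39.4 kcal/mol at B3LYP/6-31G(d)//B3LYP-D3(BJ)/def2-SVP in the gas phase, in electronic energy, between the separate, relaxed molecules of the two sides. The remaining level has a reaction energy of -44.9 kcal/mol at M06-2X/6-311+G(d,p)//B3LYP-D3(BJ)/def2-SVP in the gas phase, in electronic energy, between the separate, relaxed molecules of the two sides.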